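Which groups sit on the reacting atoms? You can read them straight off the drawing: `O=[c:7]1[o:6][c:4](-c2ccccc2)[n:3][n:1]1-c1cccc(Cl)c1>>O=[C:7]=[O:6].Clc1cccc([N-:1][N+:3]#[C:4]c2ccccc2)c1`. C4 carries a phenyl group, N1 carries a phenyl group with a chlorine meta to its point of attachment, and C7 carries a carbonyl oxygen outside the ring.

As drawn, from left to right, this step is a loss of carbon dioxide from a 1,3,4-oxadiazol-2(3H)-one to a nitrile imine.

What do you have on the left? One molecule, built around a five-membered ring of two nitrogens, two carbons and one oxygen. Walk round that ring once and you meet N1, N3, C4, O6 and C7, with C7 bonded back to N1.

And on the right? Two molecules. One is carbon dioxide, in which you find C7 as the carbon and O6 as one of the two oxygens. The other is the nitrile imine, an open chain of N1, N3 and C4 with an aryl group at each end. As drawn, N1 bears a negative formal charge and N3 a positive one.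

Which bonds are gone? C4-O6 breaks and N1-C7 breaks, and these two cuts divide the ring between the two product molecules. Which bonds are new? You will find no bond on the right between atoms that were unbonded on the left. What you do find is a change of drawn order in two bonds that remain. C7-O6 rises to a double bond. C4-N3, drawn double in the ring, is drawn triple in the nitrile imine.

The level is B3LYP-D3(BJ)/def2-SVP in the gas phase, for geometries and harmonic frequencies too; each reaction energy is the difference between the separate, relaxed molecules of the two sides: what the product side has, less what the reactant side has; throughout this class one molecule becomes two; each species counts as an ideal gas at 1 atm, 298.15 K. This step's reaction energy: 43.2 kcal/mol in electronic energy, 26.6 kcal/mol in free energy; the correction is -16.6 kcal/mol. -14.0 kcal/mol is the entropy term by itself: splitting one molecule into two trades vibration for translation and rotation; the remaining -2.6 kcal/mol of the correction comes from zero-point energy and thermal enthalpy. Across all classes, over 8,144 computed steps in which one molecule becomes two (none larger than 24 non-hydrogen atoms), around a median of -15.1 kcal/mol, four in five of the corrections lie from -17.1 kcal/mol to -13.3 kcal/mol; without a class to go by, the estimate is the electronic reaction energy less 15.1 kcal/mol, give or take 2.0 kcal/mol. That margin comes from the steps counted, most of which lose a small molecule, and does not hold for every class: many steps that split a molecule take off about 18 kcal/mol. Narrowed to this class (111 counted steps) the median correction is -16.4 kcal/mol and four in five fall between -16.9 kcal/mol and -15.7 kcal/mol; the step told here stands inside that range. On a further step of the class the estimate of the reaction energy in free energy is its electronic reaction energy less 16.4 kcal/mol, give or take 0.7 kcal/mol (how far that range reaches from its median); neither margin says how accurate a reaction energy is at this level: each measures the spread of the correction. This step by the coarser rule: 28.1 kcal/mol, against 26.6 kcal/mol from the calculation, a gap of 1.5 kcal/mol, inside that rule's margin of 2.0 kcal/mol. The class's rule on this step: 43.2 kcal/mol less 16.4 kcal/mol gives 26.8 kcal/mol, 0.2 kcal/mol from the computed 26.6 kcal/mol, inside the class's margin of 0.7 kcal/mol; of the two the class's rule lands nearer.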